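`CC(C)/[CH:7]=[S+:5]/[O-:4].CO[C:9](C)=[CH2:2]`

Both reactions start from the same molecule, `CC(C)/[CH:7]=[S+:5]/[O-:4]`, in which C7 carries an isopropyl group and a hydrogen and is double-bonded to S5, while S5 also holds O4. Both also use an alkene with a methylene end, C2, and a fully substituted end, C9, which carries a methyl group. The methoxy member is drawn as `CC(C)/[CH:7]=[S+:5]/[O-:4].CO[C:9](C)=[CH2:2]>>CO[C@@:9]1(C)[C@@H:7](C(C)C)[S:5][O:4][CH2:2]1`. In the drawing, C7-C9 and O4-C2 form, while C7-S5 and C9-C2 each drop to a single bond. The product ring runs from C7 through S5, O4, C2 and C9 back to C7, a ring of five atoms.

One group differs. The second substituent on C9 is methoxy in one member and difluoromethyl in the other, as in `C[C:9](C(F)F)=[CH2:2]`. This group stands directly on C9, an atom that gains a bond in the step, and one atom away from C2. What does the exchange do to the barrier? Does it reach the bond that ends on C9, and the bond that closes at the methylene end? Where does each reaction end?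

Energies first need a convention: what follows is electronic energy at ωB97M-V/def2-TZVP on geometries from B3LYP-D3(BJ)/def2-SVP in the gas phase, with each barrier counted from the separated molecules, wherever nothing else is named. For the barrier of this step, from the methoxy member to the difluoromethyl member the barrier in electronic energy above the separated molecules at ωB97M-V/def2-TZVP//B3LYP-D3(BJ)/def2-SVP in the gas phase goes down by 7.2 kcal/mol, from 29.1 kcal/mol to 21.9 kcal/mol.

At the transition states, bond orders are Wiberg bond orders in the IAO basis, at B3LYP-D3(BJ)/def2-SVP. The varied group stands on C9, the carbon at one end of C7-C9. How far has C7-C9 come? C7-C9 has covered 41% of the way to its product bond order at the transition state of the methoxy member, and C7-C9 has covered 36% of the way to its product bond order at the transition state of the difluoromethyl member. How does O4-C2 stand at the methylene end? For the two forming bonds as a pair, the two members are about the same in the mean share of their change in bond order that the two forming bonds have made, the share of its change in bond order that O4-C2 has made and the synchronicity, all at the transition state. Within the difluoromethyl member, O4-C2 and C7-C9 are about equally far along at the transition state of the difluoromethyl member. As for the position along the path, the transition state is early in both members.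

How do the two closed rings compare with their starting molecules? In the calculation, the reaction energy in electronic energy between the separate, relaxed molecules of the two sides at ωB97M-V/def2-TZVP//B3LYP-D3(BJ)/def2-SVP in the gas phase for the methoxy member, -26.5 kcal/mol, is higher than that for the difluoromethyl member, -32.6 kcal/mol. A second pair of barriers stands beside the first, and the barrier in electronic energy above the separated molecules at B3LYP-D3(BJ)/def2-SVP in the gas phase for the difluoromethyl member, 9.5 kcal/mol, is lower than that for the methoxy member, 16.4 kcal/mol.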